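`CS[C:3](=[S:6])[O:5][CH2:2][CH2:8]C(F)(F)C(F)(F)F`

One bond has to be made and two have to be broken, H8-S6 on the one side and H8-C8 and C2-O5 on the other, in the reaction `CS[C:3](=[S:6])[O:5][CH2:2][CH2:8]C(F)(F)C(F)(F)F>>CS[C:3]([SH:6])=[O:5].FC(F)(F)C(F)(F)[CH:8]=[CH2:2]`. As drawn, from left to right, this step is a Chugaev elimination. The reactant, `CS[C:3](=[S:6])[O:5][CH2:2][CH2:8]C(F)(F)C(F)(F)F`, is a xanthate ester. Its C3 bears a methylsulfanyl group, a double bond to S6 and a single bond to O5. From O5 runs a chain of two methylene carbons, C2 and then C8, and C8 carries a pentafluoroethyl group, H8 and one further hydrogen. At the transition state the reacting atoms form a ring of six atoms: H8, S6, C3, O5, C2 and C8. H8 passes from C8 to S6, and C2-O5 is lost. C8-C2 rises to a double bond, O5-C3 rises to a double bond, and C3-S6 drops to a single bond. One product, `CS[C:3](=[O:5])[SH:6]`, has C3 joined by a double bond to O5 and by single bonds to the methylsulfanyl sulfur and to S6, and S6 bears the former H8. The other product, `[CH2:2]=[CH:8]C(F)(F)C(F)(F)F`, is a terminal alkene: C2 is its methylene end, and C8 bears one hydrogen and the pentafluoroethyl group. The comparison is of electronic energies in the gas phase; both levels are run on one set of geometries, from B3LYP-D3(BJ)/def2-SVP; reaction energies are differences between the separate, relaxed molecules of the two sides. This step's reaction energy is 11.0 kcal/mol at B3LYP/def2-SVP and 17.8 kcal/mol at B3LYP-D3(BJ)/def2-SVP, a shift of +6.8 kcal/mol. For this class (148 counted steps), the median shift is +7.6 kcal/mol, with eight of ten between +5.4 kcal/mol and +10.0 kcal/mol; this step, one of those counted, lies inside that span. As to a further step of the class, the class's rule gives its reaction energy at B3LYP-D3(BJ)/def2-SVP as the one at B3LYP/def2-SVP plus 7.6 kcal/mol, allowing 2.4 kcal/mol (how far the span above reaches from its median); the margin tells how well the one level can stand in for the other in this class, not how accurate either is. This step by the rule: 11.0 kcal/mol plus 7.6 kcal/mol comes to 18.6 kcal/mol; at B3LYP-D3(BJ)/def2-SVP the calculation gives 17.8 kcal/mol; the difference, 0.8 kcal/mol, is inside the margin.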